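Which bonds change when the lactone in `C[C@H:8]1[CH:7]=[C:9](C(=O)C(F)(F)F)[CH2:5][C:4](=O)[O:3]1>>C/[CH:8]=[CH:7]/[C:9](C(=O)C(F)(F)F)=[CH2:5].O=[C:4]=[O:3]` loses carbon dioxide, and how high is the barrier of this step?

Two bonds have to be broken, C5-C4 and C8-O3, and four others change their order: C5-C9 rises to a double bond, C7-C8 rises to a double bond, O3-C4 rises to a double bond, and C9-C7 drops to a single bond. Now read the reactant `C[C@H:8]1[CH:7]=[C:9](C(=O)C(F)(F)F)[CH2:5][C:4](=O)[O:3]1` round its ring: O3 is bonded to C4, C4 to C5, C5 to C9, C9 to C7, C7 to C8, and C8 back to O3. This is a six-membered ring, and each of its six bonds is among those just named, so the whole ring is involved.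

C4 is the carbonyl carbon of the lactone: it holds O3 and a further oxygen, and that carbonyl double bond stays as drawn. With C5-C4 and C8-O3 broken, C4 is left with its two oxygens, each doubly bonded, and departs as carbon dioxide, `O=C=O`. The carbons C5, C9, C7 and C8 stay bonded in that order as a chain, the diene `[CH2:5]=[C:9](/[CH:7]=[CH:8]/C)C(=O)C(F)(F)F`, whose two double bonds are C5-C9 and C7-C8, joined through the single bond C9-C7.

C5 is a methylene in the ring and a methylene end of the diene. C9 carries the trifluoroacetyl group in both structures, and none of the bonds of that group changes. C8 carries the methyl group and one hydrogen; as drawn it is the one stereocentre of the reactant, and in the diene it is an alkene carbon, with the methyl group and C9 trans across C7-C8. No hydrogen passes from one atom to another. The step turns one molecule into two.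

Each number in a solvent rests on single points at the gas-phase geometries, in electronic energy at B3LYP-D3(BJ)/def2-SVP, and is set against the gas phase; the barrier is counted from the minimum at the reactant end of the path; up to 0.5 kcal/mol counts as about the same.

For this loss of carbon dioxide the calculation finds a barrier of 40.3 kcal/mol in the gas phase.

With the conductor-like model, acetonitrile lowers the barrier by 1.1 kcal/mol; toluene lowers it by 0.4 kcal/mol: the second counts as about the same as in the gas phase.

With SMD, acetonitrile lowers the barrier by 0.7 kcal/mol; toluene leaves it unchanged to the tenth of a kcal/mol: the second counts as about the same as in the gas phase.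

For each solvent the two continuum models, the conductor-like one and SMD, give barriers within 0.5 kcal/mol of each other.

Charges are IAO charges.

The labelled atoms are the ring atoms of the lactone as drawn, O3, C4, C5, C7, C8 and C9, and at them C5-C4 and C8-O3 break, C5-C9, C7-C8 and O3-C4 rise to double bonds, and C9-C7 drops to a single bond.

The labelled atoms bear 0.12 e more charge, whatever its sign, at the transition state than at the reactant end of the path.

In every 100 steps computed alike whose labelled atoms bear over 0.10 e more charge, signs aside, at the transition state, acetonitrile in the conductor-like model lowers the barrier in 64, raises it in 16 and leaves it about the same in 20: this step belongs to the 64 with the lower barrier; in SMD acetonitrile lowers this step's barrier.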